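Read the drawing: `c1cc2c3ccccc3c(N(C(=O)C(Cl)Cl)C[CH:7]=[CH2:1])[c:2]c2c2ccccc12>>[CH:7]1CN(C(=O)C(Cl)Cl)c2c3c(c4ccc5c(c4[c:2]2[CH2:1]1)cccc5)cccc3`. C2 is the ring carbon that carries the unpaired electron in the reactant, and it stands right beside the ring carbon that bears the nitrogen. That nitrogen carries two further groups, a dichloroacetyl group and an allyl group. In the allyl group a methylene links the nitrogen to C7, and C7 is double-bonded to the terminal C1.

The drawing shows a closure of a six-membered ring by an aryl radical at an allyl group. One new bond is needed: C1-C2 forms. C1-C7 turns into a single bond. In the product C7 carries the unpaired electron, and C1 is a methylene between C7 and C2. No bond breaks in the drawing.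

How close do C1 and C2 stand at the saddle point? And how much has the double bond between C1 and C7 stretched there? The optimised structures have C1-C7 at 1.32 Å at the path's reactant end and C1-C7 measuring 1.50 Å at the end of the path. Between them lies a structure with a C1-C7 separation of 1.35 Å at the saddle, beside C1-C2 measuring 2.26 Å in the transition state. The new bond itself appears with C1-C2 measuring 1.52 Å at the product end of the path.

What does reaching that structure cost, and where does the step finish? For the energies, the zero is the reactant-side minimum, in gas-phase electronic energy. A neural network potential named OrbMol v2 yielded both geometries and energies. For this closure the calculation gives a barrier of 6.9 kcal/mol. The step as a whole shows a reaction energy that comes to -29.8 kcal/mol from start to end of the path. The barrier belongs to a single starting conformer. The potential was trained to match ωB97M-V in def2-TZVPD.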